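`C[c:2]1[n:6][n:4][cH:1][n:10][n:3]1.[CH:11]#[CH:5]`

Student: When a cyclopropyl group replaces the hydrogen on C5 of the triple-bond partner, what happens to this addition?

Tutor: In `C[c:2]1[n:6][n:4][cH:1][n:10][n:3]1.[CH:11]#[CH:5]>>C[C@@:2]12[N:6]=[N:4][C@@H:1]([N:10]=[N:3]1)[CH:5]=[CH:11]2`, the bonds to make are C2-C11 and C1-C5. None is drawn as breaking. The reactant `C[c:2]1[n:6][n:4][cH:1][n:10][n:3]1` is a six-membered ring with four nitrogens. C1 and C2 stand opposite each other in that ring, and C5 and C11 bridge them. C11-C5 ends as a double bond. C2-N3, N10-C1, C2-N6 and N4-C1 drop to single bonds, and N3-N10 and N6-N4 rise to double bonds.

That is the hydrogen member. In the cyclopropyl member, `[CH:11]#[C:5]C1CC1` takes the place of `[CH:11]#[CH:5]`, with the group on C5. C5 is an atom that gains a bond, C1-C5. C11 keeps its hydrogen, and the ring partner is the same molecule.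

Two questions are open. What does the group do to the barrier? And what happens at each new bond at the transition state?

For the energies, here the level is ωB97M-V/def2-TZVP//B3LYP-D3(BJ)/def2-SVP in the gas phase, energies are told in electronic energy and a barrier is measured from the separated molecules, save where something else is named. In the calculation, from the hydrogen member to the cyclopropyl member the barrier in electronic energy above the separated molecules at ωB97M-V/def2-TZVP//B3LYP-D3(BJ)/def2-SVP in the gas phase goes down by 1.1 kcal/mol, from 17.9 kcal/mol to 16.8 kcal/mol.

Now the transition states. The group stands on C5, and the next bond to ask about is C1-C5. The optimised structures show that C1-C5 at the transition state of the hydrogen member, 2.16 Å, is shorter than that bond at the transition state of the cyclopropyl member, 2.25 Å. The other new bond joins C2 to C11, the carbon that bears a hydrogen in both members. For C2-C11, C2-C11 at the transition state of the hydrogen member, 2.20 Å, is longer than that bond at the transition state of the cyclopropyl member, 2.11 Å.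

Now put the two bonds of one member beside each other. C1-C5 at the transition state of the hydrogen member, 2.16 Å, is shorter than C2-C11, 2.20 Å, and C1-C5 at the transition state of the cyclopropyl member, 2.25 Å, is longer than C2-C11, 2.11 Å.

How far have the bonds come in bond order? Note that the bond orders are of Wiberg's kind, in the IAO basis, at B3LYP-D3(BJ)/def2-SVP. The mean share of their change in bond order that the two forming bonds have made at the transition state of the hydrogen member, 31%, and that at the transition state of the cyclopropyl member, 31%, are about the same. At the transition state of the hydrogen member, C1-C5 and C2-C11 are about equally far along.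

How evenly do the two change? The synchronicity at the transition state of the hydrogen member, 0.97, is larger than that at the transition state of the cyclopropyl member, 0.88.

And where on the path does the saddle point stand? The transition state is early in both members.

Where does the step end? The reaction energy in electronic energy between the separate, relaxed molecules of the two sides at ωB97M-V/def2-TZVP//B3LYP-D3(BJ)/def2-SVP in the gas phase for the hydrogen member, -40.6 kcal/mol, and that for the cyclopropyl member, -40.0 kcal/mol, are about the same.

The barrier has a second figure in the calculation: the barrier in electronic energy above the separated molecules at B3LYP-D3(BJ)/def2-SVP in the gas phase for the hydrogen member, 14.2 kcal/mol, is higher than that for the cyclopropyl member, 13.0 kcal/mol.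

Does the C1-C5 distance at the transition state go along with the barrier?

In this pair the lower barrier in electronic energy above the separated molecules at ωB97M-V/def2-TZVP//B3LYP-D3(BJ)/def2-SVP in the gas phase goes with the longer C1-C5 distance at the transition state.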